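A: In the five-membered ring of `C[N:5]1[CH:6]=[C:1](C2OCCO2)[C:3](=O)[C:8]1=[O:7]`, N5 carries a methyl group and C1 carries a dioxolane ring. The carbonyl carbons C3 and C8 are directly bonded, and C8 is also bonded to N5 and double-bonded to O7.

B: What does the step do to that ring?

A: The reaction as drawn is `C[N:5]1[CH:6]=[C:1](C2OCCO2)[C:3](=O)[C:8]1=[O:7]>>C/[N:5]=[CH:6]/[C:1](C1OCCO1)=[C:3]=O.[C-:8]#[O+:7]`. As drawn, from left to right, this step is a loss of carbon monoxide from a pyrrole-2,3-dione to an imidoylketene. N5-C8 and C8-C3 break, and C8 leaves with O7 as carbon monoxide. In the chain left behind, N5-C6 rises to a double bond, C1-C6 drops to a single bond and C3-C1 rises to a double bond, while in the carbon monoxide C8-O7 rises to a triple bond.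

B: What would one expect from the structures alone?

A: The forecaster pictured C8-C3 as a weak bond between two carbonyl carbons. It thought the lone pair on N5 could push electron density toward the forming imine as N5-C8 stretches. It reasoned that carbon monoxide is a very stable fragment and that the ketene gains cumulative bonding. Against this, the reactant should give up its amide-like link and its cyclic conjugation, and the forecaster expected no large release from opening a five-membered ring. It concluded that the step should be uphill in electronic energy. It also reasoned that the barrier should reflect two bonds breaking at once, with the stronger nitrogen-carbon bond going late.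

B: How high does the calculation go?

A: Energies are given in electronic energy at ωB97M-V/def2-TZVP//B3LYP-D3(BJ)/def2-SVP in the gas phase and a barrier is counted from the reactant at its lowest located minimum, unless something else is named. The calculation arrives at a barrier that comes to 43.3 kcal/mol in electronic energy above the reactant at its lowest located minimum at ωB97M-V/def2-TZVP//B3LYP-D3(BJ)/def2-SVP in the gas phase. The blind forecast of 40.0 kcal/mol for the barrier in electronic energy above the reactant at its lowest located minimum at ωB97M-V/def2-TZVP//B3LYP-D3(BJ)/def2-SVP in the gas phase was 3.3 kcal/mol too low.

B: What do other levels give on the same geometries?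

A: With the saddle point and the minima on both sides kept as optimised at B3LYP-D3(BJ)/def2-SVP, the barrier in electronic energy above the reactant at its lowest located minimum in the gas phase comes to 44.6 kcal/mol at B3LYP-D3(BJ)/def2-SVP, 39.7 kcal/mol at B3LYP-D3(BJ)/def2-TZVP, 44.3 kcal/mol at M06-2X/6-31G(d), 46.2 kcal/mol at ωB97X-D/def2-TZVP and 43.3 kcal/mol at ωB97M-V/def2-TZVP.

B: And each one against the level of the geometry?

A: Start with the same functional: going from B3LYP-D3(BJ)/def2-SVP to B3LYP-D3(BJ)/def2-TZVP//B3LYP-D3(BJ)/def2-SVP, in electronic energy in the gas phase, lowers the barrier, counted from the reactant at its lowest located minimum, by 4.9 kcal/mol. Turning to another functional, going from B3LYP-D3(BJ)/def2-SVP to M06-2X/6-31G(d)//B3LYP-D3(BJ)/def2-SVP, in electronic energy in the gas phase, moves the barrier, counted from the reactant at its lowest located minimum, by 0.3 kcal/mol: the two values count as about the same. The third comparison is this one: going from B3LYP-D3(BJ)/def2-SVP to ωB97X-D/def2-TZVP//B3LYP-D3(BJ)/def2-SVP, in electronic energy in the gas phase, raises the barrier, counted from the reactant at its lowest located minimum, by 1.6 kcal/mol.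

B: What about a continuum around the molecule?

A: For toluene, going from the gas phase to a conductor-like polarizable continuum model of toluene at B3LYP-D3(BJ)/def2-SVP, in electronic energy, raises the barrier, counted from the reactant at its lowest located minimum, by 2.5 kcal/mol, and going from the gas phase to the SMD (solvation model based on density) continuum model of toluene at B3LYP-D3(BJ)/def2-SVP, in electronic energy, raises the barrier, counted from the reactant at its lowest located minimum, by 3.9 kcal/mol. For acetonitrile, going from the gas phase to a conductor-like polarizable continuum model of acetonitrile at B3LYP-D3(BJ)/def2-SVP, in electronic energy, raises the barrier, counted from the reactant at its lowest located minimum, by 4.8 kcal/mol, and going from the gas phase to the SMD (solvation model based on density) continuum model of acetonitrile at B3LYP-D3(BJ)/def2-SVP, in electronic energy, raises the barrier, counted from the reactant at its lowest located minimum, by 6.2 kcal/mol.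

B: Where does the step lead?

A: The path ends with a reaction energy that comes to 26.0 kcal/mol in electronic energy between the minima at the two ends of the path at ωB97M-V/def2-TZVP//B3LYP-D3(BJ)/def2-SVP in the gas phase. The geometry's own level has a reaction energy that comes to 34.7 kcal/mol in electronic energy between the minima at the two ends of the path at B3LYP-D3(BJ)/def2-SVP in the gas phase. Full separation brings a reaction energy that comes to 28.5 kcal/mol in electronic energy between the separate, relaxed molecules of the two sides at ωB97M-V/def2-TZVP//B3LYP-D3(BJ)/def2-SVP in the gas phase. The blind forecast of 17.0 kcal/mol for the reaction energy in electronic energy between the separate, relaxed molecules of the two sides at ωB97M-V/def2-TZVP//B3LYP-D3(BJ)/def2-SVP in the gas phase was 11.5 kcal/mol too low.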